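`CC[C@@H:5](C(F)(F)F)[C:2](=O)[CH:8]=[N+:1]=[N-:3]>>CC[C@@H:5](C(F)(F)F)[CH:8]=[C:2]=O.[N:1]#[N:3]`

`CC[C@@H:5](C(C)(C)C)[C:2](=O)[CH:8]=[N+:1]=[N-:3]>>CC[C@@H:5](C(C)(C)C)[CH:8]=[C:2]=O.[N:1]#[N:3]`

The two reactions shown share their class: either one, taken from left to right as drawn, is a Wolff rearrangement.

The trifluoromethyl member and the tert-butyl member share the same working end, and C5 carries an ethyl group and a hydrogen in both. Reading the scheme from left to right, the left-hand side of each reaction is one molecule, a diazo ketone. In it, C2 carries the carbonyl oxygen and has two carbon neighbours, C5 and C8. C8 carries one hydrogen and the diazo unit, bound through N1, with N3 at the far end. The right-hand side of each reaction is two molecules: a ketene, with C8 double-bonded to C2 and C2 double-bonded to the oxygen, and a nitrogen molecule made of N1 and N3.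

The bond changes are the same for both members. The new bond on the right is C5-C8. C5-C2 and C8-N1 are gone. C2-C8 rises to a double bond, and N1-N3 to a triple bond.

The one group that is changed is on C5: a trifluoromethyl group in the trifluoromethyl member, a tert-butyl group in the tert-butyl member. On both sides of each reaction it sits directly on C5, an atom whose bonds change, next to C2 on the left and next to C8 on the right only through C5.

Neither kind of energy has structures of its own: structures and harmonic frequencies are those of B3LYP-D3(BJ)/def2-SVP; lower means further towards the negative; at 1.0 kcal/mol or less apart, two reaction energies are too close to call; both reaction energies are defined alike: the difference between the separate, relaxed molecules of the two sides, with the left-hand side subtracted; only the kind of energy changes; level and medium stay B3LYP-D3(BJ)/def2-SVP and the gas phase; each free energy is that of ideal gases at 1 atm and 298.15 K; two product molecules have more free motion than the one reactant had, and only the free energy counts that gain of entropy.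

For the reaction energy in electronic energy the calculation returns -23.2 kcal/mol for the trifluoromethyl member and -21.0 kcal/mol for the tert-butyl member; the trifluoromethyl member's reaction energy is the lower of the two, by 2.2 kcal/mol.

The reaction energies in free energy are -36.2 kcal/mol (the trifluoromethyl member) and -34.5 kcal/mol (the tert-butyl member); the difference comes to 1.7 kcal/mol, and the lower value belongs to the trifluoromethyl member.

On paper, the tert-butyl member's reaction forwards and the trifluoromethyl member's backwards add up to an exchange, whose energy is the tert-butyl member's reaction energy less the trifluoromethyl member's.

The trifluoromethyl member's reaction energy shifts by -13.0 kcal/mol between electronic energy and free energy; the tert-butyl member's shifts by -13.5 kcal/mol; with its sign, the difference is +2.2 kcal/mol before and +1.7 kcal/mol after the change, 0.5 kcal/mol apart.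

From 108 reactions of this class 135 pairs were formed and counted: a pair's difference changes by a median of 0.4 kcal/mol, against 12.5 kcal/mol for a reaction energy alone, both as sizes; in eight pairs out of ten the change is 0.7 kcal/mol or less; for the 63 pairs that can be ranked in electronic energy, the ranking in free energy is the same in 48, reversed in none and too close to call in 15; that count includes this pair.

In the case of one more pair from this class, estimate the difference in free energy by the one in electronic energy; eight times out of ten the two lie within 0.7 kcal/mol; of the 63 ranked pairs the ranking survives in 48; one reaction energy alone shifts by 12.5 kcal/mol in the median, at least double the 0.4 kcal/mol of a difference; the counts compare one setting with the other and give no verdict on the harmonic treatment.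

In this pair the difference changes by 0.5 kcal/mol, within the rule's 0.7 kcal/mol; and the trifluoromethyl member keeps the lower reaction energy from electronic energy to free energy.

How often such an estimate holds was counted on some computed cases of the class; for further cases it may hold less often.

With the geometries unchanged, a better level, ωB97M-V/def2-TZVP, gives electronic reaction energies of -35.0 kcal/mol for the trifluoromethyl member and -32.4 kcal/mol for the tert-butyl member.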